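`O=C1c2ccccc2C(=O)N1CC[CH2:6][C:1]([NH:2][c:3]1ccc(Cl)c[c:5]1C)=[O:7]`

Start with the neighbours of the moving part. C1 carries the carbonyl oxygen O7 and also C6, the first methylene of a chain that runs out to a phthalimide nitrogen, held in a ring between carbonyl groups and fused to a benzene ring. N2 carries H2 and the aryl ring, attached through C3. That ring has a methyl group on C5, next to C3, and a chlorine on the carbon opposite C3. Here is the whole thing: `O=C1c2ccccc2C(=O)N1CC[CH2:6][C:1]([NH:2][c:3]1ccc(Cl)c[c:5]1C)=[O:7]`

The motion is a turn around the carbon-nitrogen bond in an N-aryl amide. No bond forms or breaks, and the drawing looks the same at both ends, which leaves plenty open. Which of the atoms on N2 faces O7 at each stage? Does C1-N2 stretch on the way up? Does N2 stay flat or fold into a pyramid at the top? Does the aryl ring sit still while the amide turns, or does it join in? And what does the whole trip cost?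

The source of both energies and geometries is the neural network potential OrbMol v2. Now the shape, taking the atoms on N2 first. C3 and H2 trade places: C3 is on the side of O7 at the outset, H2 at the finish. At the top C3 and H2 straddle the carbonyl plane and lean toward O7. The dihedral angle O7-C1-N2-H2 reads 52° at the top, against about 165° at the outset and about 0° at the finish. The torsion O7-C1-N2-C3 goes from about 15° at the outset to -77° at the top and to about 180° at the finish.

Next, the bonds and the nitrogen. C1-N2 is 1.37 Å at the outset, 1.44 Å at the top and 1.36 Å at the finish. C1-C6 passes from 1.52 Å at the outset to 1.50 Å at the top and to 1.52 Å at the finish. The sum of the three bond angles at N2 reads about 340° at the top, against 353° at the outset and 360° at the finish. Just one of the two paths over the top was computed. Then the ring on the nitrogen. The group joined through C3-N2 turns as well: the twist about C3-N2 (zero when flat) goes from about 60° at the outset to about 25° at the top and to about 80° at the finish.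

On to the energies, with one note on how to read them. Counting starts at the starting form, in gas-phase electronic energy, except where stated. The turn takes a climb of 21.5 kcal/mol in electronic energy to the saddle point, and it carries a free energy barrier of 20.8 kcal/mol at 298 K (Grimme's treatment of low modes). The barrier rests on one initial conformer. For the end points, the second minimum sits 2.9 kcal/mol above the first in electronic energy. In free energy at 298 K, the end minus the start is 1.8 kcal/mol. The profile also holds a barrier of 18.6 kcal/mol in electronic energy for the way back. One last note for my own file on where these energies come from. The potential was fitted to ωB97M-V in def2-TZVPD.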